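Take the reaction `C[Si](C)(C)C[CH2:4][C:6]Cl>>C[Si](C)(C)C/[CH:4]=[CH:6]/Cl` and name the bonds that have to be made and broken: H4-C6 forms and H4-C4 breaks. As drawn, from left to right, this step is a 1,2-shift of hydrogen in a singlet carbene.

What are you looking at on the left? Read the reactant from its far end. A silicon atom carries three methyl groups and one methylene carbon. That methylene carbon is bonded to C4, C4 is bonded to C6, and C6 carries a chlorine atom. So the chain runs from silicon through three carbons and ends at chlorine.

Now count the bonds at the two reacting atoms. C4 has four: one to the methylene carbon, one to C6, one to H4, and one to a second hydrogen that carries no label. C6 has two as drawn: one to C4 and one to chlorine. It bears no hydrogen at all, and it is the carbene centre of the reactant. Where does its hydrogen come from? From its neighbour: H4 is bonded to C4, and C4 is bonded directly to C6.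

Which atoms stand outside the change? The silicon atom, its three methyl groups and the methylene carbon keep all their bonds, and chlorine stays on C6. One further change lies between the two reacting atoms: C4-C6 is drawn single on the left, and it rises to a double bond on the right.

And what is new on the right? The product is an alkene with the H4-C6 bond and the C4-C6 double bond. C6 now bears chlorine and the former H4, C4 bears its unnamed hydrogen and the methylene carbon, and chlorine and the methylene carbon stand trans across the double bond as drawn.

B3LYP-D3(BJ)/def2-SVP for energies, geometries and harmonic frequencies alike, an ideal gas at 298.15 K and 1 atm; in this class one molecule passes through the saddle point, and barriers count from the reactant at its lowest located minimum. A Gibbs free energy of activation adds to the electronic barrier the changes in zero-point energy, thermal enthalpy and, times minus the temperature, entropy. This reaction's barrier: 7.5 kcal/mol in electronic energy, 5.7 kcal/mol in free energy; the correction is -1.8 kcal/mol. 117 reactions of the class are counted: their median correction is -1.6 kcal/mol, and four of five run from -2.6 kcal/mol to -0.8 kcal/mol; here it lies inside that range. Among these reactions a correction of -1.6 kcal/mol brought the electronic barrier to the one in free energy, within a margin of 1.0 kcal/mol, in at least four cases in five. What the median correction gives here, 5.9 kcal/mol, misses the computed 5.7 kcal/mol by 0.2 kcal/mol: inside the margin.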